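What happens when the carbene carbon meets the bromoalkyne, and how high is the barrier?

The bonds to make and to break can be read from the drawn reaction, `[Cl:5][C:9][Cl:2].Br[C:1]#[CH:3]>>Br[C:1]1=[CH:3][C@:9]1([Cl:5])[Cl:2]`. C9-C3 forms, C9-C1 forms, and C3-C1 drops to a double bond. No bond breaks outright: every atom on the left of the arrow stands on the right, and nothing leaves. Cl5-C9 and C9-Cl2 are drawn as single bonds on both sides.

Now take the two molecules one at a time. In `[Cl:5][C:9][Cl:2]`, C9 carries Cl5 and Cl2 and nothing else. That gives a neutral carbon with two bonds, one unshared pair and six electrons in its valence shell: a carbene. In `[CH:3]#[C:1]Br`, a triple bond joins the two alkyne carbons, C1 bears the bromine and C3 bears the hydrogen.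

Next, count the electrons. Two new bonds need four electrons. The bond given up between C1 and C3 supplies two of them, and the unshared pair on C9 supplies the other two. Both new bonds end on the one carbon C9, so a ring closes.

The product, `[Cl:5][C:9]1([Cl:2])[CH:3]=[C:1]1Br`, is a cyclopropene, and its ring has three atoms: C1, C3 and C9. In that ring, C9 has four bonds, to Cl5, Cl2, C3 and C1. C1 has its double bond to C3, its bond to C9 and its bromine. C3 has the same double bond, its bond to C9 and its hydrogen. Every carbon of the ring now has four bonds, and the valence shell of C9 is filled.

The height of the barrier on the way to this ring is the one thing left to compute.

Energies are electronic, at B3LYP-D3(BJ)/def2-SVP; the barrier is counted from the complex of the two partners; each number in a solvent rests on single points at the gas-phase geometries and is set against the gas phase; 0.5 kcal/mol or less counts as about the same.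

For the addition of C9 to the alkyne, the calculation gives a barrier of 5.6 kcal/mol in the gas phase.

The bromine stays on C1 and the hydrogen stays on C3 on both sides of the arrow.

For acetonitrile, the conductor-like model raises the barrier by 0.6 kcal/mol; SMD lowers it by 0.8 kcal/mol.

For toluene, the conductor-like model raises the barrier by 0.4 kcal/mol; SMD lowers it by 1.1 kcal/mol: the first counts as about the same as in the gas phase.

In the conductor-like model the barrier comes out about the same in acetonitrile and in toluene: 0.2 kcal/mol apart.

The charges are IAO charges.

The labelled atoms are C9, Cl5 and Cl2 of the carbene and C1 and C3 of the alkyne; as drawn, C9-C3 and C9-C1 form at them and C3-C1 drops to a double bond.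

Signs aside, the labelled atoms bear 0.20 e less charge at the transition state than at the reactant end of the path.

Of every 100 steps computed alike whose labelled atoms bear over 0.10 e less charge, signs aside, at the transition state, acetonitrile in the conductor-like model lowers the barrier in 31, leaves it about the same in 36 and raises it in 33: this step is one of the 33 with the higher barrier; in SMD acetonitrile lowers this step's barrier.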